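In `CC(=O)/[CH:4]=[N+:1](/C)[O-:6].C[C:8]#[C:9]C>>CC(=O)[C@@H:4]1[N:1](C)[O:6][C:9](C)=[C:8]1C`, an acetyl group and one hydrogen sit on C4 of the first molecule, and a methyl group sits on the neighbouring N1. That molecule is a nitrone: C4 is double-bonded to N1, N1 carries a formal positive charge, and O6, singly bonded to N1, carries a formal negative charge. The second molecule is an alkyne, with C8 and C9 joined by a triple bond and one methyl group on each of these carbons. The reaction joins the two molecules at the two ends of the chain C4, N1, O6. C4-C8 forms as a new carbon-carbon single bond, and O6-C9 forms as a new carbon-oxygen single bond. C4-N1 drops to a single bond, and C8-C9 drops to a double bond. N1 and O6 carry no formal charge in the product, and C4 is now a saturated carbon. The product has a new ring of five atoms.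

For this reaction's class there is a card (a summary in numbers, counted over reactions of one class), made from 57 reactions that we computed ourselves; as drawn, each is a 1,3-dipolar cycloaddition of a nitrone to an alkyne; all of them pair a nitrone with a disubstituted alkyne. Energies are electronic energies at ωB97M-V/def2-TZVP//B3LYP-D3(BJ)/def2-SVP in the gas phase; a barrier counts from the separated molecules. From 6.5 kcal/mol to 14.5 kcal/mol run the middle eight tenths of the card's barriers; the median of all is 12.0 kcal/mol. The card's test on itself: each member is left out in turn and given the median of the others; the mean absolute error is 2.3 kcal/mol, and 61% of the estimates lie within two kcal/mol. This reaction's own estimate, made without it, is 11.9 kcal/mol. This reaction's own calculation finds a barrier of 13.1 kcal/mol. Of the card's barriers eight in ten fill a range, and this one lies inside it. At 1.2 kcal/mol too low, the estimate's miss is smaller than the card's mean error of 2.3 kcal/mol. At the saddle point, for C4-C8 the card's middle eight tenths run from 2.07 Å to 2.28 Å, the card's estimate is 2.20 Å, the calculated length 2.21 Å; for O6-C9 the card's middle eight tenths run from 2.02 Å to 2.32 Å, the card's estimate is 2.12 Å, the calculated length 2.08 Å.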